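The ring in which the bonds change holds six atoms at the saddle point, and the reaction is `CC(=O)[C@H:1]([CH2:9]C(F)(F)F)[O:8][CH:5]=[O:6]>>CC(=O)/[CH:1]=[CH:9]/C(F)(F)F.[O:8]=[CH:5][OH:6]`. As drawn, from left to right, this step is an ester pyrolysis (syn elimination of an acid from a carboxylic or carbonic ester).

Read the drawing atom by atom. C1 carries the acetyl group and the ester oxygen O8. C9, bonded to C1, carries the trifluoromethyl group and the hydrogen H9. The formyl carbon C5 links O8 to the carbonyl oxygen O6. H9-O6 forms, H9-C9 breaks and C1-O8 breaks. C9-C1 rises to a double bond, O8-C5 rises to a double bond, and C5-O6 drops to a single bond. Two molecules come out, `CC(=O)/C=C/C(F)(F)F` and formic acid `O=CO`.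

When I read a barrier in a paper, I want to know the level behind it. The saddle point and the minima on both sides of it were optimised at B3LYP-D3(BJ)/def2-SVP in the gas phase, and every other level here is a single point on those geometries. How high is the barrier at each level? How far does the number differ from one level to another? And what energy lies between the two sides of the reaction? For the numbers, unless the sentence names something else, read every energy as electronic energy at B3LYP-D3(BJ)/def2-SVP in the gas phase and every barrier as measured from the reactant at its lowest located minimum.

Take the shifts before the barriers. For a change of basis set alone, going from B3LYP-D3(BJ)/def2-SVP to B3LYP-D3(BJ)/6-31G(d)//B3LYP-D3(BJ)/def2-SVP, in electronic energy in the gas phase, raises the barrier, counted from the reactant at its lowest located minimum, by 2.4 kcal/mol. For a change of functional alone, going from B3LYP-D3(BJ)/def2-SVP to PBE0-D3(BJ)/def2-SVP//B3LYP-D3(BJ)/def2-SVP, in electronic energy in the gas phase, raises the barrier, counted from the reactant at its lowest located minimum, by 2.2 kcal/mol. Functional and basis set both differ in the next level, and going from B3LYP-D3(BJ)/def2-SVP to M06-2X/6-311+G(d,p)//B3LYP-D3(BJ)/def2-SVP, in electronic energy in the gas phase, raises the barrier, counted from the reactant at its lowest located minimum, by 7.1 kcal/mol. Both differ again in the level after it, and going from B3LYP-D3(BJ)/def2-SVP to ωB97X-D/def2-TZVP//B3LYP-D3(BJ)/def2-SVP, in electronic energy in the gas phase, raises the barrier, counted from the reactant at its lowest located minimum, by 4.7 kcal/mol. In the remaining level both differ as well, and going from B3LYP-D3(BJ)/def2-SVP to ωB97M-V/def2-TZVP//B3LYP-D3(BJ)/def2-SVP, in electronic energy in the gas phase, raises the barrier, counted from the reactant at its lowest located minimum, by 4.7 kcal/mol.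

Now the barriers themselves, in that order. The geometry's own level opens with a barrier that comes to 46.8 kcal/mol in electronic energy above the reactant at its lowest located minimum at B3LYP-D3(BJ)/def2-SVP in the gas phase. With the basis set changed alone, the step has a barrier that comes to 49.2 kcal/mol in electronic energy above the reactant at its lowest located minimum at B3LYP-D3(BJ)/6-31G(d)//B3LYP-D3(BJ)/def2-SVP in the gas phase. With the functional changed alone, the calculation returns a barrier that comes to 49.0 kcal/mol in electronic energy above the reactant at its lowest located minimum at PBE0-D3(BJ)/def2-SVP//B3LYP-D3(BJ)/def2-SVP in the gas phase. Where both differ, the step has a barrier that comes to 53.9 kcal/mol in electronic energy above the reactant at its lowest located minimum at M06-2X/6-311+G(d,p)//B3LYP-D3(BJ)/def2-SVP in the gas phase. The next such level brings a barrier that comes to 51.5 kcal/mol in electronic energy above the reactant at its lowest located minimum at ωB97X-D/def2-TZVP//B3LYP-D3(BJ)/def2-SVP in the gas phase. The remaining one brings a barrier that comes to 51.5 kcal/mol in electronic energy above the reactant at its lowest located minimum at ωB97M-V/def2-TZVP//B3LYP-D3(BJ)/def2-SVP in the gas phase.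

Now the two sides of the reaction as a whole, in the same order. The geometry's own level opens with a 21.3 kcal/mol reaction energy in electronic energy between the separate, relaxed molecules of the two sides at B3LYP-D3(BJ)/def2-SVP in the gas phase. With the basis set changed alone, the step carries a 23.4 kcal/mol reaction energy in electronic energy between the separate, relaxed molecules of the two sides at B3LYP-D3(BJ)/6-31G(d)//B3LYP-D3(BJ)/def2-SVP in the gas phase. With the functional changed alone, it carries a 24.5 kcal/mol reaction energy in electronic energy between the separate, relaxed molecules of the two sides at PBE0-D3(BJ)/def2-SVP//B3LYP-D3(BJ)/def2-SVP in the gas phase. Where both differ, the step carries a 19.9 kcal/mol reaction energy in electronic energy between the separate, relaxed molecules of the two sides at M06-2X/6-311+G(d,p)//B3LYP-D3(BJ)/def2-SVP in the gas phase. The next such level brings a 17.8 kcal/mol reaction energy in electronic energy between the separate, relaxed molecules of the two sides at ωB97X-D/def2-TZVP//B3LYP-D3(BJ)/def2-SVP in the gas phase. The remaining one brings an 18.9 kcal/mol reaction energy in electronic energy between the separate, relaxed molecules of the two sides at ωB97M-V/def2-TZVP//B3LYP-D3(BJ)/def2-SVP in the gas phase.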